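Two new bonds have to be made in `O=c1o[cH:8][c:2](Cl)[cH:6][cH:7]1.CS[C:1]#[CH:9]>>CS[C:1]1=[CH:9][C@@H:7]2C(=O)O[C@H:8]1[C:2](Cl)=[CH:6]2`: C7-C9 and C8-C1, and no bond has to break outright. In the same step C2-C8 drops to a single bond, C7-C6 drops to a single bond, C6-C2 rises to a double bond and C9-C1 drops to a double bond.

The ring partner `O=c1[cH:7][cH:6][c:2](Cl)[cH:8]o1` is the same in both reactions. Only the alkyne changes: `[CH:9]#[C:1]SC` in the methylthio member, `[CH:9]#[CH:1]` in the hydrogen member. The group that varies stands on C1, an atom that gains a bond, and C9 carries hydrogen in both. What does a methylthio group on that carbon do to the height of the barrier? Does it touch the bond at its own carbon alone, or C7-C9 as well? Does it alter how evenly the two bonds form?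

For the energies that follow, barriers are counted from the separated molecules; unless something else is named they are given in electronic energy, in the gas phase, at ωB97M-V/def2-TZVP//B3LYP-D3(BJ)/def2-SVP. On the barrier itself, going from the hydrogen member to the methylthio member lowers the barrier in electronic energy above the separated molecules at ωB97M-V/def2-TZVP//B3LYP-D3(BJ)/def2-SVP in the gas phase by 2.0 kcal/mol, from 21.2 kcal/mol to 19.2 kcal/mol.

Now to the transition state of each member. The bond at the carbon with the group is the place to begin: C8-C1 at the transition state of the hydrogen member, 2.16 Å, is shorter than that bond at the transition state of the methylthio member, 2.26 Å. The other new bond closes at C9: C7-C9 at the transition state of the hydrogen member, 2.31 Å, is longer than that bond at the transition state of the methylthio member, 2.24 Å. Within the hydrogen member, C8-C1 at the transition state of the hydrogen member, 2.16 Å, is shorter than C7-C9, 2.31 Å. Within the methylthio member, C7-C9 at the transition state of the methylthio member, 2.24 Å, and C8-C1, 2.26 Å, are about the same.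

To judge progress along the path, by bond order is meant the Wiberg bond order in the IAO basis, at B3LYP-D3(BJ)/def2-SVP. C7-C9 and C8-C1 are about equally far along at the transition state of the methylthio member. Taking both new bonds at once, the mean share of their change in bond order that the two forming bonds have made at the transition state of the hydrogen member, 33%, and that at the transition state of the methylthio member, 32%, are about the same. How evenly do they change? The synchronicity at the transition state of the methylthio member, 0.99, is larger than that at the transition state of the hydrogen member, 0.90. As for the place of the saddle point on the path, the transition state is early in both members.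

Where does the step end? The products are `CSC1=C[C@H]2C=C(Cl)[C@@H]1OC2=O` for the methylthio member and `O=C1O[C@@H]2C=C[C@H]1C=C2Cl` for the hydrogen member. Between the two, the reaction energy in electronic energy between the separate, relaxed molecules of the two sides at ωB97M-V/def2-TZVP//B3LYP-D3(BJ)/def2-SVP in the gas phase for the hydrogen member, -42.4 kcal/mol, is higher than that for the methylthio member, -44.1 kcal/mol.

Does the barrier go along with the C7-C9 distance at the transition state?

In this pair the lower barrier in electronic energy above the separated molecules at ωB97M-V/def2-TZVP//B3LYP-D3(BJ)/def2-SVP in the gas phase goes with the shorter C7-C9 distance at the transition state.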